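`Br[C:9]([CH:1]=[CH2:2])=[CH2:6].Fc1ccccc1C[CH:8]=[O:3]`

The bonds to make are C6-C8 and C2-O3, and the reaction as drawn is `Br[C:9]([CH:1]=[CH2:2])=[CH2:6].Fc1ccccc1C[CH:8]=[O:3]>>Fc1ccccc1C[C@@H:8]1[CH2:6][C:9](Br)=[CH:1][CH2:2][O:3]1`. Reading the left side: in the bromine-bearing diene, the chain runs C6, C9, C1, C2, with bromine on C9 and a methylene end at each of C6 and C2. In the aldehyde, C8 carries one hydrogen, the oxygen O3 and a methylene arm ending in a benzene ring, with fluorine ortho to that arm. C6 bonds to the carbon C8, and C2 bonds to the oxygen O3. C8-O3 drops to a single bond, C6-C9 and C1-C2 each drop to a single bond, and C9-C1 rises to a double bond. The product is a ring of six atoms, O3, C2, C1, C9, C6 and C8, with bromine still on C9 and the arm still on C8. The step drawn here, read from left to right, is a hetero-Diels-Alder reaction of a diene with a heterodienophile. The transition state is exo, with the reacting atoms in a ring of six atoms.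

What I want pinned down for later: what does "the barrier" of this one saddle point mean? Counted from where, in what kind of energy, at which level? How far does the number move when the geometries stay put and the level changes? And where does the step end?

Ground rules for these notes: the level is ωB97M-V/def2-TZVP//B3LYP-D3(BJ)/def2-SVP in the gas phase, the energies are given in electronic energy and a barrier is counted from the separated molecules, unless something else is named. This step comes with a 24.7 kcal/mol barrier above the separated molecules, in electronic energy at ωB97M-V/def2-TZVP//B3LYP-D3(BJ)/def2-SVP in the gas phase.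

Now keep the structures frozen and swap the method used for the energy. On the geometries optimised at B3LYP-D3(BJ)/def2-SVP, the saddle point's and those of the minima on both sides, the barrier in electronic energy above the separated molecules in the gas phase comes to 18.8 kcal/mol at B3LYP-D3(BJ)/def2-SVP, 17.3 kcal/mol at B3LYP-D3(BJ)/6-31G(d), 24.7 kcal/mol at M06-2X/def2-TZVP, 25.4 kcal/mol at ωB97X-D/def2-TZVP and 24.7 kcal/mol at ωB97M-V/def2-TZVP. Every one of those figures belongs to the same saddle point. For the shifts, my reference is the level that produced the geometries, one comparison to a line so I can look each up again. In electronic energy in the gas phase, the change from B3LYP-D3(BJ)/def2-SVP to B3LYP-D3(BJ)/6-31G(d)//B3LYP-D3(BJ)/def2-SVP lowers the barrier, counted from the separated molecules, by 1.5 kcal/mol. Next, in electronic energy in the gas phase, the change from B3LYP-D3(BJ)/def2-SVP to M06-2X/def2-TZVP//B3LYP-D3(BJ)/def2-SVP raises the barrier, counted from the separated molecules, by 5.9 kcal/mol. Likewise, in electronic energy in the gas phase, the change from B3LYP-D3(BJ)/def2-SVP to ωB97X-D/def2-TZVP//B3LYP-D3(BJ)/def2-SVP raises the barrier, counted from the separated molecules, by 6.6 kcal/mol.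

Last question: where the step leads. The step has a reaction energy that comes to -25.2 kcal/mol between the minima at the two ends of the path, in electronic energy at B3LYP-D3(BJ)/def2-SVP in the gas phase. The same path has a reaction energy that comes to -27.3 kcal/mol between the minima at the two ends of the path, in electronic energy at ωB97M-V/def2-TZVP//B3LYP-D3(BJ)/def2-SVP in the gas phase.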